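The step reads as follows: `[Pd+:2](<-[P:3](c1ccccc1)(C)C)([c:4]1c(nn(c1CO/N=C/c1c(n(C)nc1C)Oc1cc(C)ccc1)C)CC)<-[OH:1][B-:5]1(OCCO1)[c:6]1ccc(F)cc1>>[Pd:2](<-[P:3](C)(C)c1ccccc1)(<-[OH:1][B:5]1OCCO1)([c:4]1c(nn(C)c1CO/N=C/c1c(nn(c1Oc1cccc(C)c1)C)C)CC)[c:6]1ccc(F)cc1`. At one end a fluorine sits para on a phenyl ring, whose ipso carbon is C6. At the start C6 is bound to B5 and already reaches the fourth site on Pd2. Around B5 stand C6, the hydroxyl oxygen O1 and both oxygens of a five-membered glycol ring, and O1 in turn donates to Pd2. Pd2 also holds P3 and C4, the latter a pyrazole carbon with an ethyl group on one neighbour and, on the other, a methylene that leads through an oxime ether to a second pyrazole carrying a methylphenoxy group. P3 belongs to dimethylphenylphosphine. What happens here is the transmetalation of an aryl boronate to palladium. C6 leaves B5 for Pd2. Both energies and geometries were produced by OrbMol v2, which is a neural network potential.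

The forecaster read the cationic, square-planar Pd2 as a centre already prepared for the step, with the electron-rich pyrazolyl carbon C4 opposite the weakly held O1 and the compact phosphine opposite a vacant site partly filled by C6. It judged that O1 tethered B5 to the metal while the fluoroaryl ring leaned its ipso carbon toward Pd2, which left the step as a slide of C6 through the ring of Pd2, O1, B5 and C6. It took tetrahedral B5 as strongly donating and able to relax once the aryl left, and it gave the para fluorine little weight. The cost, in its view, lay in the strain of that ring and in placing C6 opposite the strongly held phosphine, which pointed to a modest barrier. It reasoned that the collapse of charge separation in the gas phase and a strong new metal-aryl bond drove the step downhill, while the starting contact and the weak hold of neutral boron through O1 held the gain back, and it settled on a moderately exothermic step. At the transition state it pictured the Pd2-C6 bond as almost developed and the C6-B5 bond as clearly stretched.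

The located saddle point keeps the ring of Pd2, O1, B5 and C6. The potential approximates ωB97M-V/def2-TZVPD. Around Pd2, C6 faces P3 and O1 faces C4 in the transition structure. Pd2-C6 reads 2.15 Å at the saddle point, against 2.33 Å before the step and 2.04 Å after the step. On the forming bond at the transition state the forecaster gave 2.20 Å, which is 0.05 Å too long. C6-B5 is 1.64 Å before the step and 1.99 Å in the transition state. The guess for the breaking bond at the transition state, 1.90 Å, came out 0.09 Å too short. B5-O1 is 1.56 Å before the step, 1.46 Å in the transition state and 1.39 Å after the step. Pd2-C4 runs from 1.98 Å before the step to 1.97 Å in the transition state and to 1.97 Å after the step. Before the step the angle Pd2-C6-B5 is 86°, at the saddle point 76°. The angle P3-Pd2-C6 passes from 177° at the saddle to 178° after the step.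

The zero is the first minimum, with gas-phase electronic energy, unless said otherwise. On that footing the step carries a 10.3 kcal/mol barrier in electronic energy. The barrier belongs to a single initial conformer. The guess for the barrier in electronic energy, 9.0 kcal/mol, lay 1.3 kcal/mol too low. Alongside it stands 10.1 kcal/mol as the free energy of activation at 298 K (low modes after Grimme). The end lies 2.5 kcal/mol below the start in electronic energy. The free energy of the step at 298 K comes to -2.7 kcal/mol. On end minus start in electronic energy the forecaster offered -14.0 kcal/mol, which is 11.5 kcal/mol too low. The same profile carries a barrier of 12.8 kcal/mol in electronic energy for the way back. No further arrangement of the groups round palladium was computed.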